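`C=C/[CH:7]=[N+:2](/C)[O-:6].C[C:8](C(F)(F)F)=[CH2:9]`

Notes to self on this step, structures before anything else. In one molecule C7 carries a hydrogen and a vinyl group and is double-bonded to N2. N2 carries a methyl group and O6, and the formal charges sit on these two: plus on N2, minus on O6. In the other molecule C8 carries a methyl group and a trifluoromethyl group and is double-bonded to C9, a methylene end. C8 has no hydrogen on it and C9 has two, so both substituents of this alkene stand on one carbon.

The reaction as drawn: `C=C/[CH:7]=[N+:2](/C)[O-:6].C[C:8](C(F)(F)F)=[CH2:9]>>C=C[C@H:7]1[N:2](C)[O:6][CH2:9][C@:8]1(C)C(F)(F)F`

As drawn, from left to right, this step is a 1,3-dipolar cycloaddition of a nitrone to an alkene.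

Two bonds form, C7-C8 and O6-C9. C7-N2 drops to a single bond. C8-C9 drops to a single bond. The vinyl group keeps its double bond in the drawing, and it stays on C7. The product has a five-membered ring. Its members run C7, N2, O6, C9, C8. C8 ends up bonded to four carbons: C7, C9, the methyl carbon and the trifluoromethyl carbon. N2 keeps its methyl group, and the product carries no formal charges. Both C7 and C8 carry stereo marks in the product as drawn. The transition state in the calculation is exo, with methyl as the reference group on the alkene, and the reacting atoms form a ring of five atoms in it.

One convention for these notes: energies are given in electronic energy at B3LYP-D3(BJ)/def2-SVP in the gas phase and a barrier is counted from the complex of the two partners, unless something else is named. Likewise, the charges are IAO charges and the bond orders are of Wiberg's kind, in the IAO basis.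

Now look at the pairs C7-C8 and O6-C9. 4% into the stretch of the path in which the bonds change, the electronic energy at B3LYP-D3(BJ)/def2-SVP in the gas phase stands at 6.3 kcal/mol above the complex of the two partners; C7-C8 is 2.87 Å long (bond order 0.04), O6-C9 is 2.42 Å long (0.09).

Where on this stretch does the transition state lie? The transition state is reached at 55% of the stretch of the path in which the bonds change.

How high is that point? In the calculation the climb comes out as a 19.5 kcal/mol barrier at B3LYP-D3(BJ)/def2-SVP in the gas phase, in electronic energy, above the complex of the two partners, and right beside it stands a 21.2 kcal/mol barrier at ωB97M-V/def2-TZVP//B3LYP-D3(BJ)/def2-SVP in the gas phase, in electronic energy, above the complex of the two partners.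

How far along is the transition state? Early or late is judged here by the bond orders: on average the two forming bonds have come 45% of their way at the transition state (early under 40%, late over 60%), which makes it central; the place on the way, in per cent of the stretch, is a second measure. Along the path the bonds change in one stage.

Then look again at C7-C8 and O6-C9 on the descent. 77% into the stretch of the path in which the bonds change, the electronic energy at B3LYP-D3(BJ)/def2-SVP in the gas phase stands at 11.3 kcal/mol above the complex of the two partners; C7-C8 is 2.03 Å long (bond order 0.63), O6-C9 is 1.61 Å long (0.81).

At 77% of that stretch the path is not yet at its end: the energy there lies 22.9 kcal/mol above the minimum at the product end of the path. The calculation gives a reaction energy of -11.6 kcal/mol at B3LYP-D3(BJ)/def2-SVP in the gas phase, in electronic energy, between the minima at the two ends of the path. This step's reaction energy is better taken from ωB97M-V/def2-TZVP, which on the same geometries gives -20.7 kcal/mol.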